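The groups on and next to the reacting atoms can be read off the drawing of the step: `C[N-:5][N+:1]#[C:3]c1ccc([N+](=O)[O-])cc1.C[C:6]#[CH:9]>>C[n:5]1[n:1][c:3](-c2ccc([N+](=O)[O-])cc2)[c:6](C)[cH:9]1`. The step drawn here, read from left to right, is a 1,3-dipolar cycloaddition of a nitrile imine to an alkyne. In the nitrile imine, the atoms N5, N1 and C3 form a chain. N5 carries a methyl group and the formal negative charge; N1, in the middle, carries the formal positive charge and no substituent; C3 carries a benzene ring with a nitro group at the position opposite its link to C3. N5 is joined to N1 by a single bond, and N1 to C3 by a triple bond. In the alkyne, a triple bond joins C6, which carries a methyl group, to C9, which carries a hydrogen. Two bonds form. C3-C6 links the carbon with the nitrophenyl ring to the carbon with the methyl group. N5-C9 links the methylated nitrogen to the carbon with the hydrogen. Of the two ways of pairing the ends of the alkyne with those of the nitrile imine, this is the one drawn. The product has a five-membered ring of N5, N1, C3, C6 and C9, in which C3-N1 and C6-C9 are ring bonds, each drawn as a triple bond in its reactant. The formal charges on N5 and N1 are absent from the product as drawn. All barriers rest on electronic energies from B3LYP-D3(BJ)/def2-SVP; the structures are the gas-phase ones throughout, and a solvent model is laid on them in single-point calculations; each barrier stands above the separated molecules. This step's barrier is 6.2 kcal/mol in the gas phase and 8.5 kcal/mol in a conductor-like polarizable continuum model of acetonitrile: the change of medium shifts the barrier by +2.3 kcal/mol. Taking the 341 counted steps of the class together, the same change of medium shifts the barrier by +2.1 kcal/mol in the median, and by +1.3 kcal/mol to +3.1 kcal/mol in eight of ten; this step, itself counted, lies within that span. If a further step of this class is in question, its barrier in the gas phase plus 2.1 kcal/mol stands for the one in the conductor-like model of acetonitrile; the margin on that is 1.0 kcal/mol (so far does the span reach from its median); no error of a continuum model is in that margin, only the spread of the shift. This step's barrier by the rule is 6.2 kcal/mol plus 2.1 kcal/mol, which is 8.3 kcal/mol; the barrier computed in the conductor-like model of acetonitrile is 8.5 kcal/mol; the gap, 0.2 kcal/mol, lies inside the margin; the barrier in the gas phase, left as it is, lies 2.3 kcal/mol from the value computed in the conductor-like model of acetonitrile.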